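The bonds to name in `N#C[C:1]1=[C:4](C#N)[C@H:8]2[CH2:5][CH2:9][C@@H:3]1[CH:7]=[C:6]2Cl>>N#C[c:1]1[c:4](C#N)[cH:8][c:6](Cl)[cH:7][cH:3]1.[CH2:5]=[CH2:9]` are C8-C5 and C3-C9: two bonds break, and no pair of atoms that starts unbonded ends up bonded.

As drawn, from left to right, this step is a retro-Diels-Alder loss of an alkene from a bicyclooctadiene to an arene.

The reactant has three bridges between the bridgehead carbons C8 and C3, and each bridgehead carries one hydrogen. One bridge is C4 and C1, joined by a double bond and each carrying a cyano group; C4 is bonded to C8, and C1 to C3. The second bridge is C6 and C7, also joined by a double bond: C6 is bonded to C8 and carries the chlorine, while C7 is bonded to C3 and carries a hydrogen. The third bridge is the saturated pair C5 and C9, both methylene carbons, with C5 bonded to C8 and C9 to C3.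

In the products, C8, C4, C1, C3, C7 and C6 make up the new arene ring, with C8 and C3 now ring carbons bearing one hydrogen each. C9-C5 rises to a double bond, and that pair leaves as ethene.

Both barriers are electronic energies in the gas phase, counted from the reactant at its lowest located minimum, on geometries from B3LYP-D3(BJ)/def2-SVP. Between M06-2X/def2-TZVP and ωB97M-V/def2-TZVP this step's barrier moves by +3.1 kcal/mol: from 33.7 kcal/mol to 36.8 kcal/mol. Over 124 steps of the class, computed alike, that change has a median of +3.2 kcal/mol; its middle eight tenths run from +2.9 kcal/mol to +3.5 kcal/mol: this step lies inside that span. For a next step computed alike expect the barrier at ωB97M-V/def2-TZVP within 0.3 kcal/mol of its barrier at M06-2X/def2-TZVP plus the class's median: the sum lay that near in eight of ten or more of the steps counted. With nothing added this step's barriers at M06-2X/def2-TZVP and at ωB97M-V/def2-TZVP lie 3.1 kcal/mol apart; once the median is added the distance is 0.1 kcal/mol (the sum: 36.9 kcal/mol): within the allowance. This step is itself among the 124 steps counted.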